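In `CC/[N:7]=[C:9](\C)[O:2][C:3](=O)C(F)F`, N7 carries an ethyl group and is double-bonded to C9. C9 carries a methyl group and O2. O2 links C9 to C3, a carbonyl carbon that also bears a difluoromethyl group. In `CC[N:7]([C:9](C)=[O:2])[C:3](=O)C(F)F`, N7 carries the ethyl group, C9 and C3, while C9 keeps its methyl group and O2 is now a carbonyl oxygen on C9.

Reading the two drawings against each other, C3 has moved from O2 to N7. N7-C3 forms and O2-C3 breaks. C9-O2 rises to a double bond, and C9-N7 drops to a single bond.

As drawn, from left to right, this step is a Mumm rearrangement.

How high is the barrier to this move of C3, and how much energy does the step set free? The saddle point and the minima on both sides were optimised at B3LYP-D3(BJ)/def2-SVP, in the gas phase. Unless something else is named, barriers are counted from the reactant at its lowest located minimum and given in electronic energy, in the gas phase, at B3LYP-D3(BJ)/def2-SVP. The calculation finds a barrier of 11.4 kcal/mol at B3LYP-D3(BJ)/def2-SVP in the gas phase, in electronic energy, above the reactant at its lowest located minimum. For the step as a whole it arrives at a reaction energy of -22.6 kcal/mol at B3LYP-D3(BJ)/def2-SVP in the gas phase, in electronic energy, between the reactant and the product, each at its lowest located minimum.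

How far do these numbers depend on the level? Each remaining level is a single point on those optimised geometries.

What does B3LYP/6-31G(d) give? This single point comes to a barrier of 11.5 kcal/mol at B3LYP/6-31G(d)//B3LYP-D3(BJ)/def2-SVP in the gas phase, in electronic energy, above the reactant at its lowest located minimum. The whole step stands at a reaction energy of -20.3 kcal/mol at B3LYP/6-31G(d)//B3LYP-D3(BJ)/def2-SVP in the gas phase, in electronic energy, between the reactant and the product, each at its lowest located minimum. With B3LYP-D3(BJ)/def2-SVP as the reference, B3LYP/6-31G(d)//B3LYP-D3(BJ)/def2-SVP moves the barrier, counted from the reactant at its lowest located minimum, by no more than 0.1 kcal/mol, in electronic energy in the gas phase: the two values count as about the same.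

What of PBE0-D3(BJ)/def2-SVP? Here the saddle point lies at a barrier of 9.2 kcal/mol at PBE0-D3(BJ)/def2-SVP//B3LYP-D3(BJ)/def2-SVP in the gas phase, in electronic energy, above the reactant at its lowest located minimum. The step itself comes out with a reaction energy of -23.4 kcal/mol at PBE0-D3(BJ)/def2-SVP//B3LYP-D3(BJ)/def2-SVP in the gas phase, in electronic energy, between the reactant and the product, each at its lowest located minimum. With B3LYP-D3(BJ)/def2-SVP as the reference, PBE0-D3(BJ)/def2-SVP//B3LYP-D3(BJ)/def2-SVP gives a barrier, counted from the reactant at its lowest located minimum, that is 2.2 kcal/mol lower, in electronic energy in the gas phase.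

Two levels remain, and they share a name up to the basis set. What does ωB97X-D/def2-SVP give? Its single point has a barrier of 11.2 kcal/mol at ωB97X-D/def2-SVP//B3LYP-D3(BJ)/def2-SVP in the gas phase, in electronic energy, above the reactant at its lowest located minimum. Beside that stands a reaction energy of -23.1 kcal/mol at ωB97X-D/def2-SVP//B3LYP-D3(BJ)/def2-SVP in the gas phase, in electronic energy, between the reactant and the product, each at its lowest located minimum. With B3LYP-D3(BJ)/def2-SVP as the reference, ωB97X-D/def2-SVP//B3LYP-D3(BJ)/def2-SVP moves the barrier, counted from the reactant at its lowest located minimum, by no more than 0.2 kcal/mol, in electronic energy in the gas phase: the two values count as about the same.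

And ωB97X-D/6-311+G(d,p)? This single point yields a barrier of 11.1 kcal/mol at ωB97X-D/6-311+G(d,p)//B3LYP-D3(BJ)/def2-SVP in the gas phase, in electronic energy, above the reactant at its lowest located minimum. For the step it yields a reaction energy of -22.4 kcal/mol at ωB97X-D/6-311+G(d,p)//B3LYP-D3(BJ)/def2-SVP in the gas phase, in electronic energy, between the reactant and the product, each at its lowest located minimum. With B3LYP-D3(BJ)/def2-SVP as the reference, ωB97X-D/6-311+G(d,p)//B3LYP-D3(BJ)/def2-SVP moves the barrier, counted from the reactant at its lowest located minimum, by no more than 0.3 kcal/mol, in electronic energy in the gas phase: the two values count as about the same.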